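In `COC(=O)[C:8]#[N+:9][N-:5]C.CCCC[C:4]#[CH:1]>>CCCC[c:4]1[n:5](C)[n:9][c:8](C(=O)OC)[cH:1]1`, a methyl ester group sits on C8 and a methyl group on N5, the two ends of the nitrile imine with N9 between them, while a butyl chain sits on C4 and a hydrogen on C1 of the alkyne. As drawn, from left to right, this step is a 1,3-dipolar cycloaddition of a nitrile imine to an alkyne. The nitrile imine `C[N-:5][N+:9]#[C:8]C(=O)OC` is drawn with a triple bond C8-N9, a formal positive charge on N9 and a formal negative charge on N5. The alkyne `[CH:1]#[C:4]CCCC` is terminal, with its triple bond C1-C4 at the end of an unbranched chain of six carbons. Two bonds form: C8-C1 joins the ester-bearing carbon to the terminal alkyne carbon, and N5-C4 joins the methylated nitrogen to the internal alkyne carbon. At the saddle point the reacting atoms form a ring of five atoms. The product `CCCC[c:4]1[cH:1][c:8](C(=O)OC)[n:9][n:5]1C` holds a new ring of three carbons and two adjacent nitrogens, and its drawing carries no formal charge; N5 now bears C4 beside its methyl group, and C8 bears C1 beside its ester group. Gas phase, electronic energies, barriers from the separated molecules; the geometries come from B3LYP-D3(BJ)/def2-SVP. From B3LYP/def2-SVP to B3LYP-D3(BJ)/def2-SVP this step's barrier goes from 9.2 kcal/mol to 3.3 kcal/mol: by -5.9 kcal/mol. In its class, 112 steps computed alike, the same change comes to -6.0 kcal/mol in the median and to between -7.6 kcal/mol and -4.8 kcal/mol in eight of ten: this step lies inside that span. What carries over to a next step computed alike is the barrier at B3LYP/def2-SVP plus the class's median, with an allowance of 1.6 kcal/mol, as an estimate of the barrier at B3LYP-D3(BJ)/def2-SVP: of the steps counted, eight of ten or more bear that out. Taken as it is, this step's barrier at B3LYP/def2-SVP misses the one at B3LYP-D3(BJ)/def2-SVP by 5.9 kcal/mol; the class's median added gives a sum of 3.2 kcal/mol, 0.1 kcal/mol away: within the allowance. None of the 112 steps counted is this step.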